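How far does the barrier of this step differ from one level of theory to another?

Good question, and we start from the drawing: `CC[c:9]1o[cH:5][cH:8][cH:7]1.N#Cc1cccc([CH:3]=[O:1])c1>>CC[C@@:9]12O[C@@H:5]([CH:8]=[CH:7]1)[O:1][C@@H:3]2c1cccc(C#N)c1`. C9 is a ring carbon next to the ring oxygen, and it carries the ethyl group. C5 is the other ring carbon next to that oxygen, and it carries a hydrogen. On the second molecule, C3 is the aldehyde carbon: it holds a hydrogen, the double bond to O1 and a benzene ring with a cyano group. Two bonds form, C9-C3 and C5-O1. C3-O1 drops to a single bond. C9-C7 and C8-C5 each drop to a single bond, and C7-C8 rises to a double bond. The step drawn here, read from left to right, is a hetero-Diels-Alder reaction of a diene with a heterodienophile.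

At the saddle point the reacting atoms form a ring of six atoms, in the exo shape. That saddle point and the minima on both sides were optimised at B3LYP-D3(BJ)/def2-SVP, and every other level here is a single point on those same geometries. Some questions stand open. What does the dispersion term do to the barrier? What does PBE0-D3(BJ)/def2-SVP do to it? And how high is the barrier at each level?

Before any energy, one note on how to take them: unless the sentence names something else, read every energy as electronic energy at B3LYP-D3(BJ)/def2-SVP in the gas phase and every barrier as measured from the separated molecules.

Begin with the dispersion term: at B3LYP-D3(BJ)/def2-SVP, in electronic energy, the D3(BJ) dispersion term lowers the barrier, counted from the separated molecules, by 9.4 kcal/mol. One further shift remains: going from B3LYP-D3(BJ)/def2-SVP to PBE0-D3(BJ)/def2-SVP//B3LYP-D3(BJ)/def2-SVP, in electronic energy in the gas phase, lowers the barrier, counted from the separated molecules, by 4.3 kcal/mol. With both shifts in hand, we can write down the barriers themselves: the barrier in electronic energy above the separated molecules in the gas phase, always with the saddle point and the minima on both sides as optimised at B3LYP-D3(BJ)/def2-SVP, comes to 22.2 kcal/mol at B3LYP-D3(BJ)/def2-SVP, 31.6 kcal/mol at B3LYP/def2-SVP and 17.9 kcal/mol at PBE0-D3(BJ)/def2-SVP.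

Now look at the two ends of the step. The calculation yields a reaction energy that comes to 6.8 kcal/mol in electronic energy between the separate, relaxed molecules of the two sides at B3LYP-D3(BJ)/def2-SVP in the gas phase. The next single point brings a reaction energy that comes to 16.1 kcal/mol in electronic energy between the separate, relaxed molecules of the two sides at B3LYP/def2-SVP//B3LYP-D3(BJ)/def2-SVP in the gas phase. The remaining single point brings a reaction energy that comes to -1.1 kcal/mol in electronic energy between the separate, relaxed molecules of the two sides at PBE0-D3(BJ)/def2-SVP//B3LYP-D3(BJ)/def2-SVP in the gas phase.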